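A: Start from the drawn structures. The methyl member is `C[O:9][C:4](=O)[N:3]=[C:6](C)C`, the amino member `C[C:6](C)=[N:3][C:4](=O)[O:9]N`. In each, O9 sits on the carbonyl carbon C4, N3 links C4 to the imine carbon C6, and C6 carries two methyl groups.

B: And the product?

A: For the methyl member it is `C[O:9][C:6](C)(C)[N:3]=[C:4]=O`. The C6-O9 bond forms and the bond from O9 to C4 breaks, in a ring of four reacting atoms. The one group that varies sits directly on O9, the atom that trades one bond for another.

B: What would one expect from that change?

A: The forecaster reasoned that a methyl group lets the lone pair on O9 feed into the carbonyl group, which it thought would stabilize the reactant and strengthen the bond that must break. The forecaster argued that the nitrogen of the amino group would pull density from O9 and leave that bond weaker. It reasoned that the same nitrogen would steady the partial negative charge on the bridging oxygen. The forecaster expected the amino member to have the lower barrier.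

B: State the convention before any energy.

A: For the energies, what follows is electronic energy at ωB97M-V/def2-TZVP on geometries from B3LYP-D3(BJ)/def2-SVP in the gas phase wherever nothing else is named, with each barrier counted from the minimum at the reactant end of the path. On which member: the blind forecast that the amino member would have the lower barrier holds: the barrier in electronic energy above the minimum at the reactant end of the path at ωB97M-V/def2-TZVP//B3LYP-D3(BJ)/def2-SVP in the gas phase for the methyl member, 43.0 kcal/mol, is higher than that for the amino member, 39.8 kcal/mol.

B: And the size of the gap?

A: The calculation gives a difference: the barrier in electronic energy above the minimum at the reactant end of the path at ωB97M-V/def2-TZVP//B3LYP-D3(BJ)/def2-SVP in the gas phase of the amino member lies 3.2 kcal/mol below that of the methyl member. On that gap: the blind forecast of 3.0 kcal/mol for the gap by which the amino member would lie below the other, both barriers taken in electronic energy above the minimum at the reactant end of the path at ωB97M-V/def2-TZVP//B3LYP-D3(BJ)/def2-SVP in the gas phase, came out 0.2 kcal/mol too small, which counts as a hit.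

B: The group stands on O9. I would ask about the breaking bond next.

A: Across the pair, C4-O9 at the transition state of the amino member, 1.64 Å, is longer than O9-C4 at the transition state of the methyl member, 1.60 Å.

B: Within each transition state, how do the two bonds to O9 compare?

A: In the calculated geometry, O9-C4 at the transition state of the methyl member, 1.60 Å, is shorter than C6-O9, 1.88 Å. Likewise, C4-O9 at the transition state of the amino member, 1.64 Å, is shorter than C6-O9, 1.91 Å.

B: Before anything on how far the bonds have changed, define the term.

A: Here by bond order is meant the Wiberg bond order in the IAO basis, at B3LYP-D3(BJ)/def2-SVP. By that count, the two members are about the same in the C6-O9 distance, the mean share of their change in bond order that the two forming and breaking bonds have made and the synchronicity, all at the transition state. As for position on the path, the transition state is central in both members.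

B: Where does each step end?

A: At the product end, the reaction energy in electronic energy between the minima at the two ends of the path at ωB97M-V/def2-TZVP//B3LYP-D3(BJ)/def2-SVP in the gas phase for the amino member, -0.6 kcal/mol, is lower than that for the methyl member, 3.8 kcal/mol.

B: And the barriers at the level of the geometries themselves?

A: There the calculation gives a barrier of 41.7 kcal/mol in electronic energy above the minimum at the reactant end of the path at B3LYP-D3(BJ)/def2-SVP in the gas phase for the methyl member. Beside it stands a barrier of 37.5 kcal/mol in electronic energy above the minimum at the reactant end of the path at B3LYP-D3(BJ)/def2-SVP in the gas phase for the amino member.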